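Begin with the bookkeeping of bonds. On either path the peracid `C[C:10](=[O:7])[O:9][OH:5]` hands its outer oxygen O5 to a ring double bond of the quinone `O=C1C=CC(=O)C(F)=C1`. O5-O9 breaks and O5-H5 breaks, while H5-O7 forms as the proton passes to the carbonyl oxygen of the peracid. That part is common to both paths, and acetic acid `CC(=O)O` leaves in each case.

Where is the fork? The quinone ring has two carbon-carbon double bonds. One carries the fluorine, the other carries only hydrogens. On path 2, written `O=C1C=CC(=O)[CH:6]=[C:1]1F.C[C:10](=[O:7])[O:9][OH:5]>>O=C1C=CC(=O)[C@H:6]2[C@:1]1(F)[O:5]2.C[C:10]([OH:7])=[O:9]`, the bonds C1-O5 and C6-O5 form, and C1 is the carbon that bears fluorine. On path 1, written `O=C1C=C(F)C(=O)[CH:3]=[CH:4]1.C[C:10](=[O:7])[O:9][OH:5]>>O=C1C=C(F)C(=O)[C@@H:3]2[C@H:4]1[O:5]2.C[C:10]([OH:7])=[O:9]`, the bonds C4-O5 and C3-O5 form at the double bond without fluorine. In each product O5 closes a three-membered ring with its two carbons.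

What has to be known? How evenly does O5 reach its two carbons? How far has the proton moved when the oxygen-oxygen bond gives way? How high is each barrier from the common zero?

Take path 2 and ask for distances. The optimised saddle point has lengths of 1.86 Å for C1-O5 and 2.11 Å for C6-O5 and 1.45 Å for H5-O7 and 1.06 Å for O5-H5 and 1.86 Å for O5-O9 at the transition state of path 2. Of the two contacts to carbon, C1-O5 at the transition state of path 2, 1.86 Å, is shorter than C6-O5, 2.11 Å. A distance alone does not tell how far a bond has changed, and a definition is needed: bond orders are Wiberg bond orders in the IAO basis, at B3LYP-D3(BJ)/def2-SVP. By that count C1-O5 has made 43% of its change in bond order at the transition state of path 2, and C6-O5 has made 34% of its change in bond order. Where does the proton stand? O5-O9 is further along than H5-O7 at the transition state of path 2, and at the transition state of path 2, C1-O5 is further along than O5-H5. The two bonds to the proton can be set against each other as well: H5-O7 and O5-H5 are about equally far along at the transition state of path 2.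

Now the same questions for path 1. Its saddle point shows lengths of 1.89 Å for C4-O5 and 2.06 Å for C3-O5 and 1.45 Å for H5-O7 and 1.06 Å for O5-H5 and 1.87 Å for O5-O9 at the transition state of path 1. For the two contacts to carbon, C4-O5 at the transition state of path 1, 1.89 Å, is shorter than C3-O5, 2.06 Å. In bond order, C4-O5 has made 45% of its change in bond order at the transition state of path 1, and C3-O5 has made 35% of its change in bond order. How does the oxygen-oxygen bond stand against the new bond to carbon? At the transition state of path 1, O5-O9 and C4-O5 are about equally far along. And the proton? O5-O9 is further along than O5-H5 at the transition state of path 1, and at the transition state of path 1, H5-O7 and O5-H5 are about equally far along.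

Which of these features do the two saddle points share? In the calculation the two paths are about the same in the H5-O7 distance, the O5-H5 distance, the O5-O9 distance, the share of its change in bond order that H5-O7 has made, the share of its change in bond order that O5-H5 has made and the share of its change in bond order that O5-O9 has made, all at the transition state. As to their place along the reaction, the transition state is early in both paths.

Only now do energies make sense, and a convention must come with them: barriers are counted from the separated molecules; unless something else is named they are given in electronic energy, in the gas phase, at ωB97M-V/def2-TZVP//B3LYP-D3(BJ)/def2-SVP. How high are the two barriers? The computed result is that the barrier in electronic energy above the separated molecules at ωB97M-V/def2-TZVP//B3LYP-D3(BJ)/def2-SVP in the gas phase on path 1, 29.9 kcal/mol, and that on path 2, 30.4 kcal/mol, are about the same. For the gap itself, the barrier in electronic energy above the separated molecules at ωB97M-V/def2-TZVP//B3LYP-D3(BJ)/def2-SVP in the gas phase of path 2 and that of path 1 lie 0.5 kcal/mol apart, which counts as about the same. On the question of a verdict, path 1 and path 2 lie too close to name a winner.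

A sceptic asks two things further. What do the product sides say? There the reaction energy in electronic energy between the separate, relaxed molecules of the two sides at ωB97M-V/def2-TZVP//B3LYP-D3(BJ)/def2-SVP in the gas phase on path 1, -43.7 kcal/mol, is higher than that on path 2, -46.3 kcal/mol. And what do the barriers look like at the level of the geometries themselves? At that level the barrier in electronic energy above the separated molecules at B3LYP-D3(BJ)/def2-SVP in the gas phase on path 1, 17.7 kcal/mol, and that on path 2, 17.3 kcal/mol, are about the same.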